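`C/[C:9](N)=[CH:5]/[C:7](O)=[C:1](\C)N`

Methyl and amino groups sit on both chain ends, C9 and C1, in `C/[C:9](N)=[CH:5]/[C:7](O)=[C:1](\C)N>>C[C:9]1(N)[CH:5]=[C:7](O)[C:1]1(C)N`. The hydroxyl group sits on C7, next to C1, and C5, next to C9, bears a single hydrogen.

Which bonds have to change? The two chain ends join, so C1-C9 forms. C7-C1 drops to a single bond, C9-C5 drops to a single bond, and C7-C5 rises to a double bond. The product as drawn holds a ring of four carbon atoms. At the saddle point, the reacting atoms form a ring of four atoms.

The saddle point and the minima on both sides were optimised at B3LYP-D3(BJ)/def2-SVP. The energies at M06-2X/def2-TZVP and ωB97M-V/def2-TZVP are single points on those geometries. Two questions are open. How high is the barrier at each of the three levels? And how far does each single-point barrier stand from the one at the geometry's own level?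

How high is the barrier to closing the ring at the geometry's own level? Unless something else is named, an energy here is an electronic energy at B3LYP-D3(BJ)/def2-SVP in the gas phase, and a barrier is counted from the minimum at the reactant end of the path. For this ring closure the calculation gives a barrier of 48.5 kcal/mol in electronic energy above the minimum at the reactant end of the path at B3LYP-D3(BJ)/def2-SVP in the gas phase.

What do the single points give for this saddle point? The first of them yields a barrier of 50.1 kcal/mol in electronic energy above the minimum at the reactant end of the path at M06-2X/def2-TZVP//B3LYP-D3(BJ)/def2-SVP in the gas phase. The second comes to a barrier of 48.9 kcal/mol in electronic energy above the minimum at the reactant end of the path at ωB97M-V/def2-TZVP//B3LYP-D3(BJ)/def2-SVP in the gas phase.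

And the two ends of the path, the open chain and the closed ring? For this pair the optimised minima give an 18.4 kcal/mol reaction energy in electronic energy between the minima at the two ends of the path at B3LYP-D3(BJ)/def2-SVP in the gas phase. The first single point yields a 15.8 kcal/mol reaction energy in electronic energy between the minima at the two ends of the path at M06-2X/def2-TZVP//B3LYP-D3(BJ)/def2-SVP in the gas phase. The second comes to a 13.2 kcal/mol reaction energy in electronic energy between the minima at the two ends of the path at ωB97M-V/def2-TZVP//B3LYP-D3(BJ)/def2-SVP in the gas phase.

That leaves the distance of each barrier from the geometry's own level, taken in the same order of levels. In electronic energy in the gas phase, the change from B3LYP-D3(BJ)/def2-SVP to M06-2X/def2-TZVP//B3LYP-D3(BJ)/def2-SVP raises the barrier, counted from the minimum at the reactant end of the path, by 1.6 kcal/mol. Next, in electronic energy in the gas phase, the change from B3LYP-D3(BJ)/def2-SVP to ωB97M-V/def2-TZVP//B3LYP-D3(BJ)/def2-SVP moves the barrier, counted from the minimum at the reactant end of the path, by 0.4 kcal/mol, which counts as about the same.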